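The bonds to make in `N#C[C:8]1=[CH:5]CC[CH:3]=[CH:9]1.COC(=O)[C:2]#[C:7]C(F)(F)F>>COC(=O)[C:2]1=[C:7](C(F)(F)F)[C@@H:5]2CC[C@H:3]1[CH:9]=[C:8]2C#N` are C5-C7 and C3-C2, both new carbon-carbon bonds. No bond is drawn as breaking outright: the other changes lie among the multiple bonds. In `N#C[C:8]1=[CH:5]CC[CH:3]=[CH:9]1` the six-membered ring carries two double bonds, C5-C8 and C9-C3, joined through C8-C9, and the cyano group stands on C8. Going the other way round the ring, C5 and C3 are linked through two methylene groups. In `COC(=O)[C:2]#[C:7]C(F)(F)F` the triple bond C7-C2 carries the trifluoromethyl group on C7 and the ester group on C2. Reading across to the product, C5-C8 drops to a single bond, C9-C3 drops to a single bond and C8-C9 rises to a double bond. C7-C2 stands as a double bond in `COC(=O)[C:2]1=[C:7](C(F)(F)F)[C@@H:5]2CC[C@H:3]1[CH:9]=[C:8]2C#N`, where C5 and C3 are the two bridgeheads of a bicyclic skeleton.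

As drawn, from left to right, this step is a Diels-Alder reaction with an alkyne as the dienophile. Turning an acyl group about its bond to the alkyne carbon can give more than one saddle point, and this record holds one, so its barrier is not shown to be the lowest; in a check of twelve reactions of ester and ketone alkynes (b3lyp-d3bj with def2-svp, three starts each, one group turned) two or three were found, the next about as high as the lowest on ten.

The geometries come from one level, B3LYP-D3(BJ)/def2-SVP. The saddle point, where the reacting atoms form a ring of six atoms, and the minima on both sides were optimised there, and every other level in this account is a single point on those geometries. How high is the barrier, and how far does the number differ from level to level? How far does the reaction energy differ? Throughout, the level is B3LYP-D3(BJ)/def2-SVP in the gas phase, the energies are given in electronic energy and a barrier is counted from the separated molecules, unless something else is named.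

Take the levels one at a time, beginning with the shifts. For a start, with B3LYP-D3(BJ)/def2-SVP as the reference, B3LYP/6-31G(d)//B3LYP-D3(BJ)/def2-SVP gives a barrier, counted from the separated molecules, that is 10.8 kcal/mol higher, in electronic energy in the gas phase. Staying with that basis set, with B3LYP-D3(BJ)/def2-SVP as the reference, B3LYP-D3(BJ)/6-31G(d)//B3LYP-D3(BJ)/def2-SVP moves the barrier, counted from the separated molecules, by no more than 0.8 kcal/mol, in electronic energy in the gas phase: the two values count as about the same. Then comes a change of basis set: with B3LYP-D3(BJ)/def2-SVP as the reference, B3LYP-D3(BJ)/def2-TZVP//B3LYP-D3(BJ)/def2-SVP gives a barrier, counted from the separated molecules, that is 4.7 kcal/mol higher, in electronic energy in the gas phase. A change of functional on the basis set of the geometry's own level comes last: with B3LYP-D3(BJ)/def2-SVP as the reference, PBE0-D3(BJ)/def2-SVP//B3LYP-D3(BJ)/def2-SVP moves the barrier, counted from the separated molecules, by no more than 1.0 kcal/mol, in electronic energy in the gas phase: the two values count as about the same.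

What do the barriers themselves come to? Level after level on the same structures (the saddle point and the minima on both sides, from B3LYP-D3(BJ)/def2-SVP), the barrier in electronic energy above the separated molecules in the gas phase reads 5.4 kcal/mol at B3LYP-D3(BJ)/def2-SVP, 16.2 kcal/mol at B3LYP/6-31G(d), 4.6 kcal/mol at B3LYP-D3(BJ)/6-31G(d), 10.1 kcal/mol at B3LYP-D3(BJ)/def2-TZVP and 4.4 kcal/mol at PBE0-D3(BJ)/def2-SVP.

Now the two sides of the step, taken as separate molecules. The reaction energy comes out as a -63.7 kcal/mol reaction energy between the separate, relaxed molecules of the two sides, in electronic energy at B3LYP-D3(BJ)/def2-SVP in the gas phase. In the same order of levels, next stands a -52.2 kcal/mol reaction energy between the separate, relaxed molecules of the two sides, in electronic energy at B3LYP/6-31G(d)//B3LYP-D3(BJ)/def2-SVP in the gas phase, and then a -63.5 kcal/mol reaction energy between the separate, relaxed molecules of the two sides, in electronic energy at B3LYP-D3(BJ)/6-31G(d)//B3LYP-D3(BJ)/def2-SVP in the gas phase. The list goes on with a -54.4 kcal/mol reaction energy between the separate, relaxed molecules of the two sides, in electronic energy at B3LYP-D3(BJ)/def2-TZVP//B3LYP-D3(BJ)/def2-SVP in the gas phase. The closing figure is a -73.8 kcal/mol reaction energy between the separate, relaxed molecules of the two sides, in electronic energy at PBE0-D3(BJ)/def2-SVP//B3LYP-D3(BJ)/def2-SVP in the gas phase.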